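Let us begin with what you can read off the drawing. The first partner is `[CH:8]#[CH:3]`: C8 and C3 are joined by a triple bond, and each carries one hydrogen and no other group. The second partner is `COC(OC)[S:5][OH:6]`. Here S5 has two neighbours: O6, which holds H6, and a carbon that bears two methoxy groups and one hydrogen. Now put both sides next to each other: `[CH:8]#[CH:3].COC(OC)[S:5][OH:6]>>COC(OC)[S@@:5]([CH:3]=[CH2:8])=[O:6]`. As drawn, from left to right, this step is a syn addition of a sulfenic acid to an alkyne over five centres, giving the vinyl sulfoxide.

Compare left and right, atom by atom, as you would at the board. On the right S5 has C3 as a new neighbour, so C3-S5 forms. H6 sits on O6 on the left and on C8 on the right, so O6-H6 breaks and C8-H6 forms. That gives you two bonds that form and one that breaks. C8 and C3 stay joined: the triple bond of the left side is drawn as a double bond on the right. O6 stays on S5 and carries no hydrogen on the right, where the S5-O6 single bond of the left side is drawn as a double bond. C3 now holds S5 and one hydrogen, and C8 holds two hydrogens, one of them the former H6. The carbon with the two methoxy groups stays on S5 on both sides.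

You need two conventions for the walk along the path. The level is B3LYP-D3(BJ)/def2-SVP in the gas phase, the energies are given in electronic energy and a barrier is counted from the complex of the two partners, unless something else is named. The bond orders are of Wiberg's kind, in the IAO basis.

Keep your eye on three bonds: C8-H6, C3-S5 and O6-H6. At 25% of the stretch of the path in which the bonds change, the electronic energy at B3LYP-D3(BJ)/def2-SVP in the gas phase is 11.0 kcal/mol above the complex of the two partners, with C8-H6 at 1.79 Å (bond order 0.11), C3-S5 at 2.55 Å (0.16), O6-H6 at 1.00 Å (0.75).

Where does the transition state lie? 51% of the stretch of the path in which the bonds change lies before the transition state. And is that early or late? Early or late is judged here by the bond orders: on average the three forming and breaking bonds have come 38% of their way at the transition state (early under 40%, late over 60%), which makes it early; the place on the way, in per cent of the stretch, is a second measure. How high is the climb? The climb comes out as a 15.9 kcal/mol barrier in electronic energy above the complex of the two partners at B3LYP-D3(BJ)/def2-SVP in the gas phase. Beside it stands an 18.6 kcal/mol barrier in electronic energy above the complex of the two partners at ωB97M-V/def2-TZVP//B3LYP-D3(BJ)/def2-SVP in the gas phase.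

For H6, at the transition state, C8-H6 and O6-H6 are about equally far along. Along the path the bonds change in one stage.

Now look again at H6, with C8-H6 and O6-H6 on either side of it, and at S5 with C3-S5. At 75% of the stretch of the path in which the bonds change, the electronic energy at B3LYP-D3(BJ)/def2-SVP in the gas phase is 0.0 kcal/mol above the complex of the two partners, with C8-H6 at 1.12 Å (bond order 0.82), C3-S5 at 2.18 Å (0.69), O6-H6 at 1.69 Å (0.11).

The path goes on beyond the point at 75% of that stretch: the energy there is still 19.3 kcal/mol above the minimum at the product end of the path. The calculation gives a reaction energy that comes to -19.3 kcal/mol in electronic energy between the minima at the two ends of the path at B3LYP-D3(BJ)/def2-SVP in the gas phase.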